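What has to be made and what has to be broken in `CC(C)C[C@:8]1([N+:1](=[O:3])[O-:5])CCC[CH2:6]1>>CC(C)C[C:8]1=[CH:6]CCC1.[N:1](=[O:3])[OH:5]`? Reading the labels from side to side, H6-O5 forms, H6-C6 breaks and C8-N1 breaks, and in the same step C6-C8 rises to a double bond. Each of those changes needs checking against the drawing. C8 carries the nitro group and the branched alkyl chain, and it has no hydrogen of its own. C6 is the ring carbon next to it, and C6 holds H6. O5 is joined to N1 and N1 to C8, so the reacting atoms form a chain running from O5 through N1 and C8 to C6, with H6 on its far end. The ring of the reactant has five carbons, and the product keeps that ring. The step drawn here, read from left to right, is a five-centre loss of nitrous acid from a nitroalkane.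

The saddle point and the minima on both sides were optimised at B3LYP-D3(BJ)/def2-SVP, and every other level here is a single point on those geometries. Two things remain open. How high does the saddle point lie, and how far does that figure differ from level to level? The level is B3LYP-D3(BJ)/def2-SVP in the gas phase, the energies are given in electronic energy and a barrier is counted from the reactant at its lowest located minimum, unless something else is named. For this step the calculation gives a barrier of 40.1 kcal/mol above the reactant at its lowest located minimum, in electronic energy at B3LYP-D3(BJ)/def2-SVP in the gas phase. A sceptic will take no barrier from one level alone. What does B3LYP-D3(BJ)/def2-TZVP say? The single point there comes to a barrier of 37.1 kcal/mol above the reactant at its lowest located minimum, in electronic energy at B3LYP-D3(BJ)/def2-TZVP//B3LYP-D3(BJ)/def2-SVP in the gas phase. What of ωB97X-D/def2-SVP? This second functional brings a barrier of 45.1 kcal/mol above the reactant at its lowest located minimum, in electronic energy at ωB97X-D/def2-SVP//B3LYP-D3(BJ)/def2-SVP in the gas phase. And ωB97X-D/def2-TZVP? Its single point yields a barrier of 42.1 kcal/mol above the reactant at its lowest located minimum, in electronic energy at ωB97X-D/def2-TZVP//B3LYP-D3(BJ)/def2-SVP in the gas phase.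

A barrier alone leaves open where the step ends, so the two sides need comparing as well. What separates the reactant from the alkene and the nitrous acid once each has relaxed on its own? The geometry's own level has a reaction energy of 25.3 kcal/mol between the separate, relaxed molecules of the two sides, in electronic energy at B3LYP-D3(BJ)/def2-SVP in the gas phase. The first single point brings a reaction energy of 18.1 kcal/mol between the separate, relaxed molecules of the two sides, in electronic energy at B3LYP-D3(BJ)/def2-TZVP//B3LYP-D3(BJ)/def2-SVP in the gas phase. The next one yields a reaction energy of 27.6 kcal/mol between the separate, relaxed molecules of the two sides, in electronic energy at ωB97X-D/def2-SVP//B3LYP-D3(BJ)/def2-SVP in the gas phase. The last of them comes to a reaction energy of 20.8 kcal/mol between the separate, relaxed molecules of the two sides, in electronic energy at ωB97X-D/def2-TZVP//B3LYP-D3(BJ)/def2-SVP in the gas phase.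

One question is still open: what is the size and the direction of each shift in the barrier, taken against the level of the geometry and in the same order of levels? Going from B3LYP-D3(BJ)/def2-SVP to B3LYP-D3(BJ)/def2-TZVP//B3LYP-D3(BJ)/def2-SVP, in electronic energy in the gas phase, lowers the barrier, counted from the reactant at its lowest located minimum, by 3.0 kcal/mol. Going from B3LYP-D3(BJ)/def2-SVP to ωB97X-D/def2-SVP//B3LYP-D3(BJ)/def2-SVP, in electronic energy in the gas phase, raises the barrier, counted from the reactant at its lowest located minimum, by 5.0 kcal/mol. Going from B3LYP-D3(BJ)/def2-SVP to ωB97X-D/def2-TZVP//B3LYP-D3(BJ)/def2-SVP, in electronic energy in the gas phase, raises the barrier, counted from the reactant at its lowest located minimum, by 2.0 kcal/mol.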